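The bonds to make in `C[c:4]1[n:11][n:7][cH:5][n:3][n:1]1.CCO[C:6]#[CH:8]>>CCO[C:6]1=[CH:8][C@:4]2(C)[N:11]=[N:7][C@H:5]1[N:3]=[N:1]2` are C4-C8 and C5-C6.

As drawn, from left to right, this step is a Diels-Alder reaction of an azine with an alkyne.

What are the two molecules on the left? The azine `Cc1nncnn1` is a single ring of six atoms: four nitrogens in two adjacent pairs, and two carbons facing each other across the ring. The alkyne `[CH:8]#[C:6]OCC` has its triple bond between C6 and C8.

What sits at the reacting atoms? In the ring, C4 carries a methyl group and C5 a hydrogen. In the alkyne, C6 carries the ethoxy group and C8 a hydrogen. The new bonds pair the methyl-bearing C4 with the hydrogen-bearing C8, and the hydrogen-bearing C5 with the ethoxy-bearing C6.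

What stands on the right? One molecule, `CCO[C:6]1=[CH:8][C@:4]2(C)[N:11]=[N:7][C@H:5]1[N:3]=[N:1]2`. C4 and C5 are its bridgeheads, joined by three bridges of two atoms each: N1 and N3, N11 and N7, C8 and C6. Any two of the bridges make up a ring of six atoms.

Which bonds are gone, and which change? Two bonds form and none is lost outright. C8-C6 drops to a double bond. N1-N3 rises to a double bond, and N11-N7 rises to a double bond. C4-N1, C4-N11, N3-C5 and N7-C5 each drop to a single bond.

Both reaction energies are differences between the separate, relaxed molecules of the two sides, product side less reactant side; the geometries, the harmonic frequencies and the energies all come from one level, B3LYP-D3(BJ)/def2-SVP in the gas phase; in this class two molecules become one; for the free energies every species is an ideal gas at 1 atm and 298.15 K; the entropy term is minus the temperature times the change of entropy, product side less reactant side, a plus sign for entropy lost.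

This step has an electronic reaction energy of -47.6 kcal/mol; in free energy it stands at -28.9 kcal/mol: a correction of +18.7 kcal/mol.

The entropy term alone comes to +16.5 kcal/mol: the product is one molecule where two moved and turned freely, and that motion is now vibration; zero-point energy and thermal enthalpy account for the other +2.2 kcal/mol of the correction.

Over all 30,148 computed steps in which two molecules become one, whatever their class, none larger than 28 non-hydrogen atoms, +18.1 kcal/mol is the median correction, and from +16.0 kcal/mol to +19.8 kcal/mol lie four in five; without a class to go by, the rule by the count of molecules gives the estimate: the electronic reaction energy plus 18.1 kcal/mol, with a margin of 2.1 kcal/mol. That count is mostly of cycloadditions, though, and a whole class of any kind can lie outside its margin, often at about 15 kcal/mol.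

For the 182 steps counted in this class alone the correction has a median of +17.7 kcal/mol and spans +15.7 kcal/mol to +19.3 kcal/mol in four cases of five; this step lies inside that range.

For a further step of the class: add 17.7 kcal/mol to its electronic reaction energy to obtain the one in free energy; margin 2.0 kcal/mol, and at least four in five of the counted corrections lie that near the median; such a margin covers the correction alone and says nothing of how accurate either reaction energy is.

For this step the estimate by the count of molecules is -29.5 kcal/mol, the computed value -28.9 kcal/mol: 0.6 kcal/mol away, inside the count's margin of 2.1 kcal/mol.

Worked with the class's median, -47.6 kcal/mol plus 17.7 kcal/mol comes to -29.9 kcal/mol, which lies 1.0 kcal/mol from the computed -28.9 kcal/mol, inside the class's margin of 2.0 kcal/mol; of the two the rule by the count of molecules lands nearer.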